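The bonds that have to be made and broken carry their atom labels in the reaction `[CH2:7]=[N+:5]=[N-:3].COC(=O)[C:4]1=[CH:2]C(=O)C=CC1=O>>COC(=O)[C@@:4]12C(=O)C=CC(=O)[C@@H:2]1[CH2:7][N:5]=[N:3]2`. The step drawn here, read from left to right, is a 1,3-dipolar cycloaddition of a diazo compound to an alkene. Two bonds have to be made, C7-C2 and N3-C4, and no bond is broken outright. C7-N5 drops to a single bond, and C2-C4 drops to a single bond. N5-N3 is drawn as a double bond on both sides of the arrow. One partner is diazomethane, a chain of three atoms: the methylene carbon C7, which bears two hydrogens, the central N5 with a formal positive charge, and the terminal N3 with a formal negative charge. The other partner is a para-benzoquinone, a six-membered ring with two ketone carbonyl groups, which carries a methyl ester group on C4. The reacting double bond of this ring joins C4 to C2. Each of these two carbons is also bonded to a ring carbonyl carbon. C4 bears the ester group, and C2 bears one hydrogen. The second carbon-carbon double bond of the ring lies between the two carbonyl carbons and stands unchanged in the product, as do both ketone groups and the ester group. The ends of the diazo chain go to different carbons: the methylene carbon C7 to the hydrogen-bearing C2, the terminal N3 to the ester-bearing C4. The product has a new five-membered ring containing a nitrogen-nitrogen double bond, fused to the six-membered ring at C2-C4, and it carries no formal charges. C4 is now a quaternary stereocentre, and C2 is a stereocentre that keeps its hydrogen. The geometries come from B3LYP-D3(BJ)/def2-SVP; the barriers, electronic energies in the gas phase, count from the complex of the two partners. From the separated molecules this step's barrier at B3LYP-D3(BJ)/def2-SVP reads -0.9 kcal/mol: the minus sign means that the saddle point lies below them; they first bind to a complex 8.4 kcal/mol below them, and from that complex the barriers here are counted. The depth of the complex is no sharp number here: in a double-zeta basis close partners borrow each other's basis functions, and that lowers both the complex and the transition state by a few kcal/mol against the separated molecules. This step's barrier reads 7.5 kcal/mol at B3LYP-D3(BJ)/def2-SVP and 8.1 kcal/mol at B3LYP-D3(BJ)/def2-TZVP, a move by +0.6 kcal/mol. For that change the class's median is +1.0 kcal/mol over 674 steps computed alike; eight of ten lie between +0.4 kcal/mol and +1.7 kcal/mol; this step lies inside that span. What to allow for on a next step of this class computed alike: 0.7 kcal/mol around the barrier at B3LYP-D3(BJ)/def2-SVP with the class's median added, as in eight of ten or more of these steps. This step's own sum, 8.5 kcal/mol, misses its barrier at B3LYP-D3(BJ)/def2-TZVP by 0.4 kcal/mol: within the allowance; without the median added the miss is 0.6 kcal/mol; this step is itself among the 674 steps counted.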